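`Fc1ccccc1[C@@H:6]([CH3:9])[O:1][CH:3]=[O:8]`

What does exchanging the 2-fluorophenyl group on C6 for a 3-furyl group do to the barrier of this formate elimination, and what does it do to the transition state?

The reaction as drawn for the 2-fluorophenyl member is `Fc1ccccc1[C@@H:6]([CH3:9])[O:1][CH:3]=[O:8]>>Fc1ccccc1[CH:6]=[CH2:9].[O:1]=[CH:3][OH:8]`, and the 3-furyl member starts from `[CH3:9][C@H:6]([O:1][CH:3]=[O:8])c1ccoc1`. In both, C6 bears the ring, the formate oxygen O1 and the methyl carbon C9, and C9 bears H9. The carbonyl oxygen O8 sits on C3. H9-O8 forms, H9-C9 breaks and C6-O1 breaks. C9-C6 rises to a double bond, O1-C3 rises to a double bond and C3-O8 drops to a single bond. The reacting atoms form a ring of six atoms at the transition state. The varied group sits directly on C6, an atom that gives up its bond to O1.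

The forecaster reasoned that C6 would carry a partial positive charge at the transition state. It reasoned that a ring able to feed electron density into C6 would lower the barrier. It expected the 3-furyl ring to act as a net donor there. The forecaster thought the fluorine would make the 2-fluorophenyl ring a poorer donor. The forecaster concluded that the 3-furyl member should have the lower barrier. The forecaster expected a damped influence of the ring on the gap between the two barriers.

The level is ωB97M-V/def2-TZVP//B3LYP-D3(BJ)/def2-SVP in the gas phase and the energies are given in electronic energy, unless something else is named; a barrier is counted from the reactant at its lowest located minimum. The blind forecast that the 3-furyl member would have the lower barrier holds: the barrier in electronic energy above the reactant at its lowest located minimum at ωB97M-V/def2-TZVP//B3LYP-D3(BJ)/def2-SVP in the gas phase for the 3-furyl member, 47.9 kcal/mol, is lower than that for the 2-fluorophenyl member, 49.6 kcal/mol. In the calculation, the barrier in electronic energy above the reactant at its lowest located minimum at ωB97M-V/def2-TZVP//B3LYP-D3(BJ)/def2-SVP in the gas phase of the 3-furyl member lies 1.7 kcal/mol below that of the 2-fluorophenyl member. On the gap, the blind forecast of 1.5 kcal/mol for the gap by which the 3-furyl member would lie below the other, both barriers taken in electronic energy above the reactant at its lowest located minimum at ωB97M-V/def2-TZVP//B3LYP-D3(BJ)/def2-SVP in the gas phase, came out 0.2 kcal/mol too small, which counts as a hit.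

Now each transition state in turn, starting from the atom that carries the ring. Bond orders are Wiberg bond orders in the IAO basis and charges are IAO charges, at B3LYP-D3(BJ)/def2-SVP. The ring stands on C6. The next bond to ask about is C6-O1, set against H9-C9 and H9-O8. At the transition state of the 2-fluorophenyl member, C6-O1 is further along than H9-C9, and C6-O1 is further along than H9-O8 at the transition state of the 2-fluorophenyl member. At the transition state of the 3-furyl member, C6-O1 is further along than H9-C9, and C6-O1 is further along than H9-O8 at the transition state of the 3-furyl member.

Beyond the single bonds come the position on the path and the charges. The transition state is central in both members. The two members are about the same in the mean share of their change in bond order that the three forming and breaking bonds have made, the charge on H9, the charge on C9, the charge on C6, the charge on O1, the charge on O8 and the synchronicity, all at the transition state.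

The step ends at the vinyl ring and formic acid. For these two sides, the reaction energy in electronic energy between the separate, relaxed molecules of the two sides at ωB97M-V/def2-TZVP//B3LYP-D3(BJ)/def2-SVP in the gas phase for the 2-fluorophenyl member, 18.3 kcal/mol, and that for the 3-furyl member, 17.7 kcal/mol, are about the same.

Finally, the barrier in electronic energy above the reactant at its lowest located minimum at B3LYP-D3(BJ)/def2-SVP in the gas phase for the 3-furyl member, 42.0 kcal/mol, is lower than that for the 2-fluorophenyl member, 43.5 kcal/mol.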